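`c1coc([C:7]2=[CH:8][C@@H:3]3O[C@H:6]2[CH:4]=[CH:5]3)c1`

The bonds to be broken are C6-C7 and C3-C8, and the bonds whose order changes are C6-C4, C5-C3, C4-C5 and C8-C7, all in the one reaction `c1coc([C:7]2=[CH:8][C@@H:3]3O[C@H:6]2[CH:4]=[CH:5]3)c1>>o1[cH:6][cH:4][cH:5][cH:3]1.c1coc([C:7]#[CH:8])c1`. The step drawn here, read from left to right, is a retro-Diels-Alder loss of an alkyne from a 7-oxanorbornadiene to a furan.

The reactant, `[CH:5]1=[CH:4][C@@H:6]2O[C@H:3]1[CH:8]=[C:7]2c1ccco1`, is a bicyclic ether. Its six-membered carbon ring runs C3, C8, C7, C6, C4, C5, and one oxygen atom bridges C3 and C6. Those two carbons are the bridgeheads, and each carries one hydrogen. Two links of two carbons each run between them: C4 and C5, joined by a double bond, and C7 and C8, joined by a double bond. C7 stands next to C6, and C8 stands next to C3.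

C4, C5 and C8 each bear one hydrogen. C7 bears a furyl group, an intact five-membered ring of four carbons and one oxygen, attached through the ring carbon next to that oxygen. This group is the one substituent in the molecule other than hydrogen. The two breaking bonds are therefore unlike as drawn: C6-C7 ends at the carbon with the furyl group, and C3-C8 ends at a carbon with a hydrogen.

Two bonds break, and none is made between atoms not already joined. Cutting C6-C7 and C3-C8 frees the link of C7 and C8 from the bicycle. C8-C7 rises to a triple bond, and the departing unit is the alkyne `[CH:8]#[C:7]c1ccco1`, with the furyl group on C7 and a hydrogen on C8. In the remaining atoms, C6-C4 and C5-C3 each rise to a double bond, and C4-C5 drops to a single bond. C3, C4, C5, C6 and the bridging oxygen make up the five-membered ring of furan, `[cH:5]1[cH:4][cH:6]o[cH:3]1`. C3 and C6 carry the oxygen in the reactant and in furan alike, and the hydrogens on C3, C4, C5 and C6 stay where they are. One molecule gives two, and each product holds a furan ring: one newly made, the other carried over intact.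

The two breaking bonds give the measure of where on its path the saddle point of this step lies.

At B3LYP-D3(BJ)/def2-SVP in the gas phase: electronic energies, counted from the minimum at the reactant end of the path; a bond's progress is the share made of its change in Wiberg bond order between the path's two ends. 34.8 kcal/mol is the barrier, +9.6 kcal/mol the reaction energy. At the saddle point C6-C7 measures 2.23 Å (bond order 0.35) and C3-C8 measures 2.08 Å (bond order 0.43). 60%: so far, on the mean, the two breaking bonds have come at the saddle point; over 90 steps of the class, computed alike, the median is 60%, and the middle eight tenths run from 59% to 62%: this step lies at that median. Cut in two at their median reaction energy, +11.2 kcal/mol, these steps stand so: the less uphill half has its saddle points at a median of 60%, the other half at 61%: within a point of each other: in this class the two halves do not part; this step is of the less uphill half. Beside two other classes computed alike, from the most downhill on, each with its median reaction energy and the median of how far the bonds have come at its saddle points: an addition of a singlet carbene to an alkyne (a cyclopropene forms), 45 steps: -66.8 kcal/mol, 26%; a hetero-Diels-Alder reaction of a heterodiene with an alkene, 165 steps: -29.0 kcal/mol, 35%; this step's class, 90 steps: +11.2 kcal/mol, 60%. A next step of this step's class has 2 points to allow for around the class's median: eight of ten or more of its steps keep within that.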